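`c1ccc(-[c:7]2o[cH:2][cH:3][cH:1]2)cc1.FC[CH:6]=[O:4]`

Both reactions start from the same furan, `c1ccc(-[c:7]2o[cH:2][cH:3][cH:1]2)cc1`, and in both an aldehyde adds across the furan ring through its carbonyl group. The furan carries a phenyl group on C7, and C2 is the other ring carbon bonded to the ring oxygen. In each aldehyde the carbonyl carbon is C6 and the carbonyl oxygen is O4. The reaction of the fluoro member is drawn as `c1ccc(-[c:7]2o[cH:2][cH:3][cH:1]2)cc1.FC[CH:6]=[O:4]>>FC[C@@H:6]1[C@@H:2]2O[C@@:7](c3ccccc3)([CH:1]=[CH:3]2)[O:4]1`, that of the difluoromethyl member as `c1ccc(-[c:7]2o[cH:2][cH:3][cH:1]2)cc1.FC(F)C[CH:6]=[O:4]>>FC(F)C[C@H:6]1[C@H:2]2O[C@:7](c3ccccc3)([CH:1]=[CH:3]2)[O:4]1`. Two bonds form, C2-C6 and C7-O4. As drawn, C6-O4, C2-C3 and C1-C7 each drop to a single bond, and C3-C1 rises to a double bond. The products, `FC[C@H]1O[C@]2(c3ccccc3)C=C[C@H]1O2` and `FC(F)C[C@@H]1O[C@@]2(c3ccccc3)C=C[C@@H]1O2`, are bicyclic.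

The two aldehydes differ in one group. C6 bears a methylene carbon in both; this carbon carries a fluorine atom in the fluoro member, `FC[CH:6]=[O:4]`, and a difluoromethyl group in the difluoromethyl member, `FC(F)C[CH:6]=[O:4]`. The varied group thus stands on the atom next to C6, an atom that gains a bond. What happens to the barrier when the fluorine gives way to the difluoromethyl group? Do the two new bonds stand in the same relation at the transition state? Where does each step end?

Energies are given in electronic energy at ωB97M-V/def2-TZVP//B3LYP-D3(BJ)/def2-SVP in the gas phase and a barrier is counted from the separated molecules, unless something else is named. From the fluoro member to the difluoromethyl member the barrier in electronic energy above the separated molecules at ωB97M-V/def2-TZVP//B3LYP-D3(BJ)/def2-SVP in the gas phase goes up by 2.1 kcal/mol, from 19.5 kcal/mol to 21.6 kcal/mol.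

The fluoro member passes through an exo transition state whose reacting atoms form a ring of six atoms; the difluoromethyl member passes through an exo transition state with a ring of six atoms. The bond that C6 gains is C2-C6, and its partner is C7-O4. How far has each come in the two members? Bond orders are Wiberg bond orders in the IAO basis and charges are IAO charges, at B3LYP-D3(BJ)/def2-SVP. At the transition state of the fluoro member, C2-C6 is further along than C7-O4. For the other aldehyde, at the transition state of the difluoromethyl member, C7-O4 is less advanced than C2-C6. Setting the two structures side by side, the two members are about the same in the share of its change in bond order that C2-C6 has made, the share of its change in bond order that C7-O4 has made, the charge on C2, the charge on C7, the charge on C6 and the charge on O4, all at the transition state. Along the path, the transition state is central in both members.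

Now the two ends of each step. The reaction energy in electronic energy between the separate, relaxed molecules of the two sides at ωB97M-V/def2-TZVP//B3LYP-D3(BJ)/def2-SVP in the gas phase for the difluoromethyl member, 0.4 kcal/mol, is higher than that for the fluoro member, -0.7 kcal/mol. Lastly, the barrier in electronic energy above the separated molecules at B3LYP-D3(BJ)/def2-SVP in the gas phase for the difluoromethyl member, 20.0 kcal/mol, is higher than that for the fluoro member, 18.2 kcal/mol.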